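In the diene `FC(F)(F)[C:5]([CH:4]=[CH2:8])=[CH2:3]` the trifluoromethyl group sits on C5, the inner carbon bonded to the methylene end C3 and to C4. C4 carries the other methylene end, C8. In the aldehyde `COC(=O)C[CH:1]=[O:7]` the carbon C1 carries the oxygen O7 and a methylene group joined to the ester group. The reaction as drawn is `FC(F)(F)[C:5]([CH:4]=[CH2:8])=[CH2:3].COC(=O)C[CH:1]=[O:7]>>COC(=O)C[C@@H:1]1[CH2:8][CH:4]=[C:5](C(F)(F)F)[CH2:3][O:7]1`.

What changes in the bonds? The step drawn here, read from left to right, is a hetero-Diels-Alder reaction of a diene with a heterodienophile. Two new bonds form, C8-C1 and C3-O7. C8-C4 drops to a single bond, and so do C5-C3 and C1-O7, while C4-C5 rises to a double bond. The product ring holds six atoms: O7, C1, C8, C4, C5 and C3. The transition state is endo, and its reacting atoms form a ring of six.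

How high should the climb be? The forecaster reasoned that the trifluoromethyl group would drain electron density from the diene. The aldehyde was thought to be electron-poor as well, and its ester group should do nothing to enrich it. Neither partner should then be activated toward the other, with no acid or metal to polarise the carbonyl group. The forecaster concluded that the barrier would exceed that of an activated pairing. For the reaction energy, the forecaster reasoned that one carbon-oxygen pi bond and one carbon-carbon pi bond would give way to two sigma bonds. It argued that the strong carbonyl pi bond would limit the gain.

What does the saddle point cost? What follows is electronic energy at ωB97M-V/def2-TZVP on geometries from B3LYP-D3(BJ)/def2-SVP in the gas phase, with each barrier counted from the separated molecules, wherever nothing else is named. The calculation places it at a 21.1 kcal/mol barrier above the separated molecules, in electronic energy at ωB97M-V/def2-TZVP//B3LYP-D3(BJ)/def2-SVP in the gas phase. The blind forecast of 29.0 kcal/mol for the barrier in electronic energy above the separated molecules at ωB97M-V/def2-TZVP//B3LYP-D3(BJ)/def2-SVP in the gas phase was 7.9 kcal/mol too high.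

What do the vibrations do to that figure? With zero-point energy it becomes a 23.4 kcal/mol barrier above the separated molecules, in electronic energy with zero-point energy at ωB97M-V/def2-TZVP//B3LYP-D3(BJ)/def2-SVP in the gas phase. Enthalpy brings a 22.4 kcal/mol barrier above the separated molecules, in enthalpy at ωB97M-V/def2-TZVP//B3LYP-D3(BJ)/def2-SVP in the gas phase. The climb in harmonic free energy comes out as a 36.7 kcal/mol barrier above the separated molecules, in free energy (harmonic, 1 atm) at ωB97M-V/def2-TZVP//B3LYP-D3(BJ)/def2-SVP in the gas phase. The treatment of low modes after Grimme gives each vibration an entropy between that of a harmonic oscillator and that of a free rotor, closer to the rotor the softer the vibration, while zero-point energy and enthalpy stay harmonic. That treatment yields a 37.9 kcal/mol barrier above the separated molecules, in free energy (low modes after Grimme, 1 atm) at ωB97M-V/def2-TZVP//B3LYP-D3(BJ)/def2-SVP in the gas phase. The standard state is the next choice. The harmonic treatment then has a 34.8 kcal/mol barrier above the separated molecules, in free energy (harmonic, 1 M) at ωB97M-V/def2-TZVP//B3LYP-D3(BJ)/def2-SVP in the gas phase. The low-mode treatment has a 36.0 kcal/mol barrier above the separated molecules, in free energy (low modes after Grimme, 1 M) at ωB97M-V/def2-TZVP//B3LYP-D3(BJ)/def2-SVP in the gas phase.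

From where is the climb counted? Each figure so far starts from the separated molecules. The complex of the two partners is the other zero, and from it the saddle point stands at a 26.0 kcal/mol barrier above the complex of the two partners, in electronic energy at ωB97M-V/def2-TZVP//B3LYP-D3(BJ)/def2-SVP in the gas phase. The low-mode free energy counted this way is a 29.2 kcal/mol barrier above the complex of the two partners, in free energy (low modes after Grimme, 1 M) at ωB97M-V/def2-TZVP//B3LYP-D3(BJ)/def2-SVP in the gas phase.

Where does the step lead? The two sides differ by a reaction energy of -30.6 kcal/mol between the separate, relaxed molecules of the two sides, in electronic energy at ωB97M-V/def2-TZVP//B3LYP-D3(BJ)/def2-SVP in the gas phase. The blind forecast of -22.0 kcal/mol for the reaction energy in electronic energy between the separate, relaxed molecules of the two sides at ωB97M-V/def2-TZVP//B3LYP-D3(BJ)/def2-SVP in the gas phase was 8.6 kcal/mol too high. The path has a reaction energy of -25.7 kcal/mol between the minima at the two ends of the path, in electronic energy at ωB97M-V/def2-TZVP//B3LYP-D3(BJ)/def2-SVP in the gas phase. The same path also carries a reaction energy of -23.4 kcal/mol between the minima at the two ends of the path, in electronic energy at B3LYP-D3(BJ)/def2-SVP in the gas phase.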